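`[N-:7]=[N+:8]=[O:4].C[C:2](CC#N)=[CH2:9]>>C[C@:2]1(CC#N)[N:7]=[N:8][O:4][CH2:9]1`

`[N-:7]=[N+:8]=[O:4].C[C:2](C1CCCC1)=[CH2:9]>>C[C@:2]1(C2CCCC2)[N:7]=[N:8][O:4][CH2:9]1`

Taken from left to right as drawn, each of the two reactions is a 1,3-dipolar cycloaddition of nitrous oxide to an alkene.

The cyanomethyl member and the cyclopentyl member share the same labelled atoms. On the left-hand side of each stand two separate molecules: nitrous oxide, an open chain of three atoms running N7, N8, O4, and an alkene whose double bond joins C2 to the end carbon C9. On the right-hand side of each stands one molecule, a five-membered ring running C2, N7, N8, O4, C9 and back to C2. Two bonds are new on the right-hand side: O4-C9 forms, and N7-C2 forms. C9-C2 drops to a single bond, and O4-N8 drops to a single bond. The formal charges drawn on N7 and N8 are absent on the right-hand side.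

The one group changed is the substituent on C2 that is not the methyl group. In the cyanomethyl member it is a cyanomethyl group, joined to C2 through its methylene carbon, which carries the cyano group. In the cyclopentyl member it is a cyclopentyl group, a saturated ring of five carbons joined to C2 through one ring carbon. On both sides this group sits directly on C2, an atom whose bonds change: an alkene carbon on the left-hand side, a ring carbon bonded to N7 and C9 on the right-hand side.

A reaction energy is, for both members, the difference between the separate, relaxed molecules of the two sides, left-hand side subtracted from right-hand side; neither the kind of energy nor the level changes: each number is an electronic reaction energy at B3LYP-D3(BJ)/def2-SVP; lower means more negative or less positive, and a lower member is named only where the two differ by more than 1.0 kcal/mol; the structures of reactants and products were optimised once, in the gas phase, and both media use them.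

The cyanomethyl member has a reaction energy of -6.8 kcal/mol in the gas phase, the cyclopentyl member one of -9.5 kcal/mol; the cyclopentyl member's reaction energy is the lower of the two, by 2.7 kcal/mol.

The cyanomethyl member's reaction energy in a conductor-like polarizable continuum model of toluene amounts to -7.9 kcal/mol, the cyclopentyl member's to -10.6 kcal/mol: the cyclopentyl member is lower in reaction energy by 2.7 kcal/mol.

Subtracting the cyanomethyl member's reaction energy from the cyclopentyl member's gives the energy of a formal exchange: the cyclopentyl member's reaction forwards, the cyanomethyl member's backwards.

Between the gas phase and the conductor-like model of toluene the shifts in reaction energy are -1.1 kcal/mol for the cyanomethyl member, -1.1 kcal/mol for the cyclopentyl member: the difference stays at -2.7 kcal/mol, the same to the tenth.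

For this class the count runs over 242 pairs, which draw on 211 reactions: one reaction energy shifts by 1.0 kcal/mol and a pair's difference by 0.3 kcal/mol (median sizes); in eight pairs out of ten the difference changes by 0.6 kcal/mol at most; a lower member is named in the gas phase in 177 pairs; in the conductor-like model of toluene that member stays lower in 166, gives way in none, and the call is too close in 11; the pairs counted for the class include this pair.

If a pair is a new one of this class, no correction is applied: the difference in the gas phase is taken over in the conductor-like model of toluene, and eight times out of ten that misses by 0.6 kcal/mol or less; in 166 of the 177 ranked pairs the lower member stays the same; for a single reaction energy the median shift is 1.0 kcal/mol: at least twice a difference's 0.3 kcal/mol; whether the continuum model is right in itself, these counts do not say.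

The rule holds exactly here: the difference is the same to the tenth at both settings; in the gas phase as in the conductor-like model of toluene, the lower reaction energy belongs to the cyclopentyl member.

How often such an estimate holds was counted on some computed cases of the class; for further cases it may hold less often.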